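I start at the reactant end, with two separate molecules and every bond as drawn. The reaction I have to run is `C=C[N:6]=[N+:7]=[N-:1].C[C:3](Oc1ccccc1)=[CH2:4]>>C=C[N:6]1[N:7]=[N:1][CH2:4][C@:3]1(C)Oc1ccccc1`.

I read the azide atom by atom. N6 carries the vinyl group. N7 is the central nitrogen, with the formal plus charge. N1 is the terminal nitrogen, with the formal minus charge. Now the alkene. C3 carries a methyl group and the phenoxy oxygen. C4 is the methylene end. The oxygen keeps its phenyl ring on both sides of the arrow.

I pair the atoms up from the product. N6 is bonded to C3 there, and N1 to C4. So two bonds form: N6-C3 and N1-C4. N6, N7, N1, C4 and C3 make up a ring of five atoms in the product. C3-C4 drops to a single bond. N6-N7 drops to a single bond as well. The product as drawn carries no formal charge.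

The step drawn here, read from left to right, is a 1,3-dipolar cycloaddition of an azide to an alkene.

Two things stay open for me: where the transition state lies, and how the two new bonds share the path between them.

One convention for every energy from here on: unless something else is named, an energy here is an electronic energy at B3LYP-D3(BJ)/def2-SVP in the gas phase and a barrier is counted from the complex of the two partners. For the bonds, charges are IAO charges and bond orders are Wiberg bond orders in the IAO basis.

I put my eye on the two gaps: N6 to C3, and N1 to C4. The point at 1% of the stretch of the path in which the bonds change has an electronic energy at B3LYP-D3(BJ)/def2-SVP in the gas phase of 9.9 kcal/mol above the complex of the two partners, with 2.57 Å for N6-C3 (bond order 0.05), 2.55 Å for N1-C4 (0.06).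

Now the top of the climb. Where does the transition state lie? The transition state lies at 37% of the stretch of the path in which the bonds change. The reacting atoms form a ring of five atoms at this saddle point. How high is it? It stands at a barrier of 18.1 kcal/mol at B3LYP-D3(BJ)/def2-SVP in the gas phase, in electronic energy, above the complex of the two partners. Beside it I set a barrier of 24.0 kcal/mol at ωB97M-V/def2-TZVP//B3LYP-D3(BJ)/def2-SVP in the gas phase, in electronic energy, above the complex of the two partners.

Is this transition state early or late? Early or late is judged here by the bond orders: on average the two forming bonds have come 33% of their way at the transition state (early under 40%, late over 60%), which makes it early; the place on the way, in per cent of the stretch, is a second measure. Which of the two new bonds has come further there? At the transition state, N1-C4 is further along than N6-C3. Do they change together, or one after the other? Along the path N1-C4 changes before N6-C3. Where does each reach the middle of its change? N1-C4 reaches half of its change at 42% of the stretch of the path in which the bonds change, and N6-C3 reaches half of its change at 63% of that stretch. The path has a single stage.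

Then I return to N6-C3 and N1-C4. The point at 74% of the stretch of the path in which the bonds change has an electronic energy at B3LYP-D3(BJ)/def2-SVP in the gas phase of 2.0 kcal/mol above the complex of the two partners, with 1.95 Å for N6-C3 (bond order 0.58), 1.57 Å for N1-C4 (0.92). The path goes on beyond the point at 74% of that stretch: the energy there is still 25.2 kcal/mol above the minimum at the product end of the path. The calculation gives a -23.2 kcal/mol reaction energy at B3LYP-D3(BJ)/def2-SVP in the gas phase, in electronic energy, between the minima at the two ends of the path.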